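Notes for later, groups first, with the step as drawn: `C[CH2:1][OH:7].C[C@H](C(F)(F)F)[CH:9]=[O:6]>>C[CH:1]=[O:7].C[C@H](C(F)(F)F)[CH2:9][OH:6]`. On the left, C1 carries a methyl group, the hydroxyl oxygen O7 and H1, and H7 is bonded to O7. C9 is an aldehyde carbon, double-bonded to O6 and joined to a stereocentre that holds a methyl group, a trifluoromethyl group and one hydrogen. That stereocentre carries the same substituents on both sides of the arrow.

Now the bookkeeping against the right-hand side. H1 has moved from C1 to C9, and H7 from O7 to O6. So H1-C9 and H7-O6 form, while H1-C1 and O7-H7 break. C1-O7 rises to a double bond and C9-O6 drops to a single bond. On the right, C1 is a carbonyl carbon and C9 is a methylene carbon bearing the hydroxyl group.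

As drawn, from left to right, this step is an uncatalysed transfer of two hydrogens from an alcohol to a carbonyl group.

The saddle point and the minima on both sides were optimised at B3LYP-D3(BJ)/def2-SVP in gas phase. Every other level here is a single point on those geometries. Two questions for this one saddle point. How high is the barrier at each level? And how far does the number differ from one level to the next? What follows is electronic energy at B3LYP-D3(BJ)/def2-SVP in the gas phase, with each barrier counted from the separated molecules, wherever nothing else is named.

Shifts come first. Two levels swap only the basis set of the geometry's own level. Taking the first of these, with B3LYP-D3(BJ)/def2-SVP as the reference, B3LYP-D3(BJ)/6-31G(d)//B3LYP-D3(BJ)/def2-SVP gives a barrier, counted from the separated molecules, that is 3.5 kcal/mol higher, in electronic energy in the gas phase. For the second, with B3LYP-D3(BJ)/def2-SVP as the reference, B3LYP-D3(BJ)/def2-TZVP//B3LYP-D3(BJ)/def2-SVP gives a barrier, counted from the separated molecules, that is 5.7 kcal/mol higher, in electronic energy in the gas phase.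

Two levels remain, each with another functional and another basis set. For the first of this pair, with B3LYP-D3(BJ)/def2-SVP as the reference, ωB97X-D/6-311+G(d,p)//B3LYP-D3(BJ)/def2-SVP gives a barrier, counted from the separated molecules, that is 8.4 kcal/mol higher, in electronic energy in the gas phase. For the other, with B3LYP-D3(BJ)/def2-SVP as the reference, ωB97X-D/def2-TZVP//B3LYP-D3(BJ)/def2-SVP gives a barrier, counted from the separated molecules, that is 8.4 kcal/mol higher, in electronic energy in the gas phase.

Now the heights themselves, with the geometry's own level in front and the others in the same order. As for how high the saddle point stands, the barrier in electronic energy above the separated molecules in the gas phase, always with the saddle point and the minima on both sides as optimised at B3LYP-D3(BJ)/def2-SVP, comes to 16.3 kcal/mol at B3LYP-D3(BJ)/def2-SVP, 19.8 kcal/mol at B3LYP-D3(BJ)/6-31G(d), 22.0 kcal/mol at B3LYP-D3(BJ)/def2-TZVP, 24.7 kcal/mol at ωB97X-D/6-311+G(d,p) and 24.7 kcal/mol at ωB97X-D/def2-TZVP.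

One question is left: how far apart in energy do the two sides of the arrow lie at each level? The geometry's own level has a -5.3 kcal/mol reaction energy at B3LYP-D3(BJ)/def2-SVP in the gas phase, in electronic energy, between the separate, relaxed molecules of the two sides. The first basis-set swap has a -4.7 kcal/mol reaction energy at B3LYP-D3(BJ)/6-31G(d)//B3LYP-D3(BJ)/def2-SVP in the gas phase, in electronic energy, between the separate, relaxed molecules of the two sides. The second swap has a -3.8 kcal/mol reaction energy at B3LYP-D3(BJ)/def2-TZVP//B3LYP-D3(BJ)/def2-SVP in the gas phase, in electronic energy, between the separate, relaxed molecules of the two sides. From the remaining pair, one level has a -4.3 kcal/mol reaction energy at ωB97X-D/6-311+G(d,p)//B3LYP-D3(BJ)/def2-SVP in the gas phase, in electronic energy, between the separate, relaxed molecules of the two sides. The other has a -3.9 kcal/mol reaction energy at ωB97X-D/def2-TZVP//B3LYP-D3(BJ)/def2-SVP in the gas phase, in electronic energy, between the separate, relaxed molecules of the two sides.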